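`C/[C:8](=[N:5]\c1ccoc1)[O:3][c:4]1ccccc1`

The bonds to look at are C4-N5, which has to be made, and C4-O3, which has to be broken, and the drawing they come from is `C/[C:8](=[N:5]\c1ccoc1)[O:3][c:4]1ccccc1>>C[C:8]([N:5](c1ccoc1)[c:4]1ccccc1)=[O:3]`.

As drawn, from left to right, this step is a Chapman rearrangement.

On the left sits `C/[C:8](=[N:5]\c1ccoc1)[O:3][c:4]1ccccc1`, an imidate, and I read it from the middle out. The middle is C8. It carries a methyl group, a double bond to N5 and a single bond to O3, and it has no hydrogen of its own. N5 has two partners as drawn: C8 and a furan ring. That ring has five members, one of them a ring oxygen, and it is attached through a ring carbon one atom away from that oxygen. O3 bridges C8 and C4. C4 is a carbon of a plain phenyl ring, six-membered, and the ring bears no other substituent. C4 itself has no hydrogen, and both of its ring neighbours carry one.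

On the right sits `C[C:8](=[O:3])[N:5]([c:4]1ccccc1)c1ccoc1`, an amide. N5 now has three partners: C8, the furan ring and the phenyl ring through C4. There is no hydrogen on N5. C8 still carries its methyl group, and O3 has become a carbonyl oxygen with C8 as its one partner.

Here is the account of the step, atom by atom. The C4-N5 bond forms and the C4-O3 bond breaks, so the phenyl ring changes owner, moving from O3 to N5. The O3-C8 bond rises to a double bond, and the C8-N5 bond drops to a single bond. So the carbon-oxygen and carbon-nitrogen links at C8 trade their drawn orders, while C8 keeps the same three neighbours throughout. C4 swaps an oxygen partner for a nitrogen partner and stays in its ring.

Everything else is carried along as drawn. The methyl group stays on C8, the furan ring stays on N5, and the remaining carbons of the phenyl ring keep their bonds. One molecule goes in and one comes out, with the same atoms on both sides and no second reagent in the drawing. The action is confined to C4, O3, C8 and N5, with a methyl group on C8, a furan ring on N5 and the rest of the phenyl ring next to C4.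

Energies are electronic, at B3LYP-D3(BJ)/def2-SVP in the gas phase, counted from the minimum at the reactant end of the path; how far a bond has come means the share made of its change in Wiberg bond order between the path's two ends. 41.9 kcal/mol is the barrier, -16.2 kcal/mol the reaction energy. The saddle point in numbers: C4-N5 1.87 Å (bond order 0.49) and C4-O3 1.76 Å (bond order 0.53). The 111 steps of its class, computed alike, have a median of 46% for how far the two forming and breaking bonds have come at the saddle point, and eight of ten lie between 45% and 47%; here it is 47% on the mean: this step lies at the upper edge of that span, within a point of its end. Up to a reaction energy of -18.7 kcal/mol, their median, these steps make up the more downhill half, with saddle points at a median of 46%; the other half at 46%: within a point of each other: in this class the two halves do not part; this step is of the less downhill half. Three classes computed alike, in the order of their median reaction energies, each with that median and with the median of how far the bonds have come at its saddle points: 151 steps of the kind a 1,3-dipolar cycloaddition of a nitrile imine to an alkyne: -107.7 kcal/mol, 15%; this step's own class, 111 steps: -18.7 kcal/mol, 46%; 61 steps of the kind a Chugaev elimination: +3.3 kcal/mol, 45%. On a next step of this step's class allow for one point to either side of the class's median: eight of ten or more of its steps lie within that.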